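`C1CC([C:5]2([N+:8](=[O:3])[O-:7])CCCC[CH2:4]2)C1`

C5, a carbon of the cyclohexane ring, carries the nitro group through N8 as well as a cyclobutyl group, and it has no hydrogen of its own. Its ring neighbour C4 is a methylene, and one of the two hydrogens there is named H4. The drawing puts a formal positive charge on N8 and a formal negative charge on O7, while O3 is the doubly bonded oxygen. The step as drawn is `C1CC([C:5]2([N+:8](=[O:3])[O-:7])CCCC[CH2:4]2)C1>>[O:3]=[N:8][OH:7].C1CC([C:5]2=[CH:4]CCCC2)C1`. As drawn, from left to right, this step is a five-centre loss of nitrous acid from a nitroalkane.

Left of the arrow stands one molecule, the nitroalkane `[O:3]=[N+:8]([O-:7])[C:5]1(C2CCC2)CCCC[CH2:4]1`. Right of it stand two: nitrous acid `[O:3]=[N:8][OH:7]` and the cyclohexene `[CH:4]1=[C:5](C2CCC2)CCCC1`, which carries the cyclobutyl group on its double bond. H4 passes from C4 to O7: the H4-C4 bond breaks and the H4-O7 bond forms. The C5-N8 bond breaks in the same step. In the nitrous acid, O7 bears the former H4 and a single bond to N8, O3 is double bonded to N8, and neither nitrogen nor oxygen bears a formal charge. In the cyclohexene, C4-C5 rises to a double bond, with one hydrogen on C4 and the cyclobutyl group on C5.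

Both levels are run on one set of geometries, from B3LYP-D3(BJ)/def2-SVP; by reaction energy is meant the difference between the separate, relaxed molecules of the two sides; all energies are electronic energies in the gas phase. This step's reaction energy is 28.7 kcal/mol at B3LYP-D3(BJ)/def2-SVP and 22.9 kcal/mol at ωB97M-V/def2-TZVP, a shift of -5.8 kcal/mol. In this class, with 94 steps counted, the median shift is -5.3 kcal/mol and eight of ten fall between -6.1 kcal/mol and -4.4 kcal/mol; among those counted, this step lies inside that span. As to a further step of the class, take 5.3 kcal/mol off the value at B3LYP-D3(BJ)/def2-SVP, and the result estimates that step's reaction energy at ωB97M-V/def2-TZVP, usually to within 0.9 kcal/mol (how far that span reaches from its median); what the margin covers is the shift's spread among the counted steps, not the error of either level. Worked on this step, 28.7 kcal/mol less 5.3 kcal/mol makes 23.4 kcal/mol; the calculation at ωB97M-V/def2-TZVP has 22.9 kcal/mol; the two values lie 0.5 kcal/mol apart, inside the margin; taken over unchanged, the value at B3LYP-D3(BJ)/def2-SVP would lie 5.8 kcal/mol from the one at ωB97M-V/def2-TZVP.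

How often such an estimate holds was counted on some computed cases of the class; for further cases it may hold less often.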